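`N#CC[N:2]=[N+:7]=[N-:9].COC(=O)[CH:6]=[C:1](C)C`

Which bonds among N2, N7, N9, C6 and C1 have to be made and broken in `N#CC[N:2]=[N+:7]=[N-:9].COC(=O)[CH:6]=[C:1](C)C>>COC(=O)[C@@H:6]1[N:2](CC#N)[N:7]=[N:9][C:1]1(C)C`?

As drawn, from left to right, this step is a 1,3-dipolar cycloaddition of an azide to an alkene.

Two bonds form, N2-C6 and N9-C1. None of the bonds between these atoms breaks outright: N2-N7 drops to a single bond, and C6-C1 drops to a single bond. N7-N9 is drawn as a double bond on both sides of the arrow.

What does the azide bring to the reacting atoms? Its three nitrogens form a chain, N2 bonded to N7 and N7 bonded to N9. As drawn, N7 carries a formal positive charge, N9 a formal negative charge, and N2 no charge. N2 is the substituted end: it bears a methylene carbon, and that carbon carries the cyano group. N9 bears no substituent.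

What does the alkene bring? C6 bears one hydrogen and the methyl ester group, attached through the ester's carbonyl carbon. C1 bears two methyl groups and no hydrogen.

Which end of the azide meets which alkene carbon? As drawn, the substituted end N2 bonds to C6, the carbon with the ester group. The bare end N9 bonds to C1, the carbon with the two methyl groups.

What is new in the product? A five-membered ring of C6, N2, N7, N9 and C1 has closed, and the formal charges of the azide are gone. N2 now bears three single bonds, to its methylene carbon, C6 and N7. C6 is drawn as a stereocentre with one configuration, and C1 is a ring carbon with four carbon and nitrogen neighbours.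

Counted from the separated molecules: electronic energies, gas phase, geometries from B3LYP-D3(BJ)/def2-SVP throughout.

This step's barrier is 12.6 kcal/mol at B3LYP-D3(BJ)/def2-SVP and 18.0 kcal/mol at B3LYP-D3(BJ)/def2-TZVP: it moves by +5.4 kcal/mol.

In its class, 443 steps computed alike, the same change comes to +4.2 kcal/mol in the median and to between +3.4 kcal/mol and +5.3 kcal/mol in eight of ten: this step lies over the upper end of that span.

A next step of this class computed alike: its barrier at B3LYP-D3(BJ)/def2-SVP plus the class's median, give or take 1.1 kcal/mol, is what to expect at B3LYP-D3(BJ)/def2-TZVP: it held in eight of ten or more of these steps.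

For this step the sum is 16.8 kcal/mol and the barrier at B3LYP-D3(BJ)/def2-TZVP 18.0 kcal/mol: 1.2 kcal/mol apart, outside the allowance.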